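Both reactions start from the same azide, `[N-:5]=[N+:4]=[N:8]c1ccc(C(F)(F)F)cc1`. Its chain of three nitrogens runs N8, N4, N5, and N8 carries a benzene ring with the trifluoromethyl group at the position opposite the azide. The alkene partner is `[CH2:7]=[CH:1]C1CC1` in one member and `[CH2:7]=[CH:1]C` in the other. Each alkene has a methylene end, C7, and a substituted end, C1. On C1 sits either a cyclopropyl ring or a methyl group, and that group is the whole difference between the two members.

Which atoms does the change touch? The new bonds are N8-C1 and N5-C7. C1-C7 drops to a single bond. N8-N4 drops to a single bond too. The product `FC(F)(F)c1ccc([N:8]2[N:4]=[N:5][CH2:7][C@@H:1]2C2CC2)cc1` has a ring of five atoms, three nitrogens and two carbons, and so has its partner `C[C@H:1]1[CH2:7][N:5]=[N:4][N:8]1c1ccc(C(F)(F)F)cc1`. So the varied group stands directly on an atom that gains a bond, next to N8 in the product.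

What should the group do to the barrier? The forecaster reasoned that the trifluoromethyl group would leave the azide short of electrons. It reasoned that the barrier would then depend on how well the alkene could give up electron density to the azide. A cyclopropyl ring was expected to give more than a methyl group, and its bent ring bonds were expected to ease positive charge at C1. Against this the forecaster expected two effects: the ring might get in the aryl group's way, and conjugation in the alkene might be partly paid back on the way up. The forecaster concluded that these effects would trim the advantage without overturning it. It concluded that the cyclopropyl member would have the lower barrier, and it guessed a figure for the gap.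

The level is ωB97M-V/def2-TZVP//B3LYP-D3(BJ)/def2-SVP in the gas phase and the energies are given in electronic energy, unless something else is named; a barrier is counted from the separated molecules. The blind forecast that the cyclopropyl member would have the lower barrier holds: the barrier in electronic energy above the separated molecules at ωB97M-V/def2-TZVP//B3LYP-D3(BJ)/def2-SVP in the gas phase for the cyclopropyl member, 16.9 kcal/mol, is lower than that for the methyl member, 18.6 kcal/mol. On the width of the gap, the blind forecast of 1.2 kcal/mol for the gap by which the cyclopropyl member would lie below the other, both barriers taken in electronic energy above the separated molecules at ωB97M-V/def2-TZVP//B3LYP-D3(BJ)/def2-SVP in the gas phase, came out 0.5 kcal/mol too small, which counts as a hit.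

For the swap on C1, the barrier in electronic energy above the separated molecules at ωB97M-V/def2-TZVP//B3LYP-D3(BJ)/def2-SVP in the gas phase of the cyclopropyl member lies 1.7 kcal/mol below that of the methyl member.

What does each transition state look like at its reacting atoms? The group sits on C1. The bond to ask about is N8-C1, and then N5-C7, at the methylene end. By bond order is meant the Wiberg bond order in the IAO basis, by charge the IAO charge, at B3LYP-D3(BJ)/def2-SVP. The two members are about the same in the share of its change in bond order that N8-C1 has made, the share of its change in bond order that N5-C7 has made, the charge on N8, the charge on N5, the charge on C1 and the charge on C7, all at the transition state. As for the position on the path, the transition state is early in both members.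

Where does the step end? In each member the product ring is closed. The reaction energy in electronic energy between the separate, relaxed molecules of the two sides at ωB97M-V/def2-TZVP//B3LYP-D3(BJ)/def2-SVP in the gas phase for the methyl member, -31.9 kcal/mol, and that for the cyclopropyl member, -32.4 kcal/mol, are about the same.

One last question is how far the barriers hang on the method. The barrier in electronic energy above the separated molecules at B3LYP-D3(BJ)/def2-SVP in the gas phase for the methyl member, 12.2 kcal/mol, is higher than that for the cyclopropyl member, 10.5 kcal/mol.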